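`C=C[CH:4]=[C:5]=O.C1CO[CH:8]=[CH:6]C1>>C=C[C@@H:4]1[C:5](=O)[C@H:6]2CCCO[C@@H:8]12`

`C[CH:4]=[C:5]=O.C1CO[CH:8]=[CH:6]C1>>C[C@@H:4]1[C:5](=O)[C@H:6]2CCCO[C@@H:8]12`

Taken from left to right as drawn, each of the two reactions is a [2+2] cycloaddition of a ketene with an alkene to a cyclobutanone.

The two reactions differ in a single group on C4: a vinyl group in the vinyl member, a methyl group in the methyl member. On the left-hand side of each reaction stand two separate molecules. One is the ketene, in which C4 is doubly bonded to C5 and C5 is doubly bonded to oxygen; C4 also carries one hydrogen and the group that varies. The other is the alkene, a six-membered ring of five carbons and one oxygen, with a double bond between C6 and C8 and with C8 bonded to the ring oxygen. On the right-hand side stands one molecule, the cyclobutanone: a four-membered ring of C4, C5, C6 and C8, with C5 as its carbonyl carbon, fused to the six-membered ring along C6-C8. In both members the right-hand side has two bonds that the left-hand side lacks, C4-C8 and C5-C6. C4-C5 drops to a single bond, and C6-C8 drops to a single bond. The vinyl or methyl group is bonded directly to C4, an atom whose bonds change: in the ketene on the left, and in the four-membered ring on the right, where C4 is bonded to C5 and C8.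

Reactants and products keep the structures optimised at B3LYP-D3(BJ)/def2-SVP, at whichever level their energy is computed; only the level changes; the reaction energies stay electronic and in the gas phase; one definition serves both members: right-hand side less left-hand side, taken between the separate, relaxed molecules of the two sides; two reaction energies within 1.0 kcal/mol of each other are too close to call; otherwise the more negative one is named as the lower.

The vinyl member's reaction energy at B3LYP-D3(BJ)/def2-SVP amounts to -19.4 kcal/mol, the methyl member's to -24.6 kcal/mol: the methyl member is lower in reaction energy by 5.2 kcal/mol.

At ωB97M-V/def2-TZVP, -21.4 kcal/mol is computed as the reaction energy of the vinyl member, -25.5 kcal/mol as that of the methyl member, so that the methyl member lies 4.1 kcal/mol lower.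

Subtracting the vinyl member's reaction energy from the methyl member's gives the energy of a formal exchange: the methyl member's reaction forwards, the vinyl member's backwards.

Putting ωB97M-V/def2-TZVP in place of B3LYP-D3(BJ)/def2-SVP shifts the vinyl member's reaction energy by -2.0 kcal/mol and the methyl member's by -0.9 kcal/mol; the difference between the two changes by 1.1 kcal/mol, from -5.2 kcal/mol to -4.1 kcal/mol.

In this class, where 40 pairs of 53 reactions are counted, by size, reaction energies shift by 0.8 kcal/mol in the median and differences change by 0.4 kcal/mol; eight in ten differences change by no more than 0.7 kcal/mol; a lower member is named at B3LYP-D3(BJ)/def2-SVP in 36 pairs; at ωB97M-V/def2-TZVP that member stays lower in 36, gives way in none, and the call is too close in none; this pair is one of the pairs counted for the class.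

Looking ahead to the next pair of this class, no correction is applied: the difference at B3LYP-D3(BJ)/def2-SVP is taken over at ωB97M-V/def2-TZVP, and eight times out of ten that misses by 0.7 kcal/mol or less; in 36 of the 36 ranked pairs the lower member stays the same; for a single reaction energy the median shift is 0.8 kcal/mol: at least twice a difference's 0.4 kcal/mol; agreement between the two settings is counted; the accuracy of either level is a separate matter.

Carried over unchanged, this pair's difference would be off by 1.1 kcal/mol, outside the 0.7 kcal/mol allowed; the ranking is the same both times: the methyl member lies lower at B3LYP-D3(BJ)/def2-SVP and at ωB97M-V/def2-TZVP.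

How often such an estimate holds was counted on some computed cases of the class; for further cases it may hold less often.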